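On the left of `NN(CCC#N)c1oc2c(c[c:2](cc2n1)[Cl:6])C.c1[n-:8]ccc1>>[c:2]1(cc2nc(oc2c(c1)C)N(CCC#N)N)-[n:8]1cccc1.[Cl-:6]`, the chlorine Cl6 sits on C2 of the substrate, and both ring neighbours of C2 carry hydrogen. On one side, the ring carbon next but one to C2 bears the methyl group. On the other side, the ring carbon next but one belongs to a fused five-membered ring and bears that ring's nitrogen. The carbon between this nitrogen and the ring oxygen holds a nitrogen that carries an amino group and a two-carbon chain ending in the cyano group; this part is drawn unchanged on both sides. The pyrrolide is a five-membered ring with its formal negative charge on N8. Comparing the two sides, C2-N8 forms and C2-Cl6 breaks.

The change drawn is an attack of an anionic nucleophile on an aromatic carbon that carries a halogen.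

How high is the barrier of this step? And which kind of energy, counted from which zero, does that word refer to? In what follows, barriers start from the separate molecules, as gas-phase electronic energy, unless said otherwise. Both geometries and energies stem from a neural network potential, OrbMol v2.

The calculation gives the step an 8.4 kcal/mol barrier, in electronic energy, above the separated molecules. A single starting conformer stands behind the barrier.

What becomes of that count in free energy? In the treatment of low modes after Grimme, the entropy of each vibration lies between that of a harmonic oscillator and that of a free rotor, closer to the rotor the softer the vibration, while zero-point energy and enthalpy stay harmonic. Free energy (low modes after Grimme, at 298 K and 1 atm) in place of electronic energy lifts the barrier measured from the separate molecules by 12.3 kcal/mol. The step then carries a 20.7 kcal/mol barrier, in free energy, above the separated molecules.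

From where is the barrier counted? For two partners, the count has two possible zeros. The electronic barrier is 28.8 kcal/mol higher from the complex of both partners than from the isolated molecules. The same saddle point stands at a 37.2 kcal/mol barrier, in electronic energy, above the two partners' complex. In free energy, the calculation places it at a 35.7 kcal/mol barrier, in free energy, above the two partners' complex.

This step has a -25.3 kcal/mol reaction energy, in electronic energy, from one end of the path to the other, with the products still together as one complex (a count from the complex of the reactants, not from the separated molecules). The potential mimics ωB97M-V/def2-TZVPD. The energy of the saddle point was lowered by three tenths of a kcal/mol, a shift fitted to DFT on like steps.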